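How high is the barrier for this step? I turn to the drawing before I think about any energy. `N#CC1=C(N)Oc2ccccc2[C@H]1C[C:4](c1ccccc1)=[O:3].[RuH:1]<-1<-2<-3<-4<-56(<-[cH]7[c]1(C)[cH]2[c]3([cH]5[c]47C)C)<-[NH:5](CC[O]6)C>>N#CC1=C(N)Oc2ccccc2[C@H]1C[C@@H:4](c1ccccc1)[OH:3].[Ru:1]1<-2<-3<-4<-5<-6([O]CC[N:5]1C)<-[c]1(C)[cH]6[c]5(C)[cH]2[c]3([cH]14)C`. The change drawn is a transfer of two hydrogens, one from ruthenium and one from nitrogen, to a carbonyl group. I take the carbonyl partner first. C4 is double-bonded to O3, and it carries a phenyl ring and a methylene group. That methylene leads to an aminochromene with a nitrile on its ring. The stereocentre of the chromene is drawn alike on both sides, and I set that part aside. OrbMol v2 (a neural network potential) produced both geometries and energies. Now I look at the partner that delivers the hydrogens. In the starting complex Ru1 holds mesitylene and an amino alkoxide. The ring ligand holds Ru1 through all its ring carbons. N5 and the alkoxide oxygen are both bonded to Ru1, and an ethylene unit links them into a chelate ring. N5 also carries a methyl group and H5, and H1 sits on the metal. I call H1 the hydride and H5 the proton. As the drawing has it, C4-H1 and O3-H5 form while Ru1-H1 and N5-H5 break. The drawn end is a secondary alcohol with a set configuration at C4, beside a ruthenium amide with N5 still on Ru1.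

The drawing leaves me some questions. Do the partners stay together at either end? At the start and at the end the two drawn molecules form one complex. Which way round does the ketone meet the metal? The aromatic ring on C4 faces the ring ligand of Ru1, and the opposite arrangement was not computed. How far has each hydrogen travelled at the top, and do they travel in one stretch? No bond lengths are given for the start and the end, as too few were checked. I follow the hydride first. Ru1-H1 is 1.96 Å at the top, and at the top C4-H1 is 1.21 Å. Then I follow the proton. N5-H5 is 1.11 Å at the top, and at the top O3-H5 reads 1.45 Å. I check the frame around them. At the top O3-C4 is 1.33 Å, and Ru1-N5 is 2.12 Å at the top. I read the angles as well. The angle Ru1-H1-C4 measures 154° at the top, and the angle N5-H5-O3 is 170° at the top. I put these together. The hydride still bridges metal and carbon at the saddle point, nearer to carbon, while the proton is on the move. A stop on the way, at an ion pair in which only the hydride has moved, is not ruled out by this method, and it would mean a second saddle point.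

Now I come to the energies. OrbMol v2 aims to copy ωB97M-V/def2-TZVPD, and a small network trained at that level on like steps corrected the electronic energies. Zero-point energy is left out of the electronic energies, while a hydrogen moves in this step. The zero is the starting form, in gas-phase electronic energy. I get a barrier of 9.4 kcal/mol. The start is one located arrangement of the partners, in one conformer, which need not be the lowest. The end lies 2.0 kcal/mol below the start, and I note a barrier that comes to 11.4 kcal/mol for the way back.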